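The forecaster pictured one conjugated chain in `CCC(=O)[C:6](/[CH:2]=[CH:7]\[CH:4]=[CH2:5])=[O:1]>>CCC(=O)[C:6]1=[CH:2][CH:7]=[CH:4][CH2:5][O:1]1`, and it reasoned that the chain ran from the carbonyl oxygen O1 through C6, C2, C7 and C4 to the terminal methylene C5. As drawn, from left to right, this step is a 6 pi electrocyclic ring closure. In the reactant `[CH2:5]=[CH:4]/[CH:7]=[CH:2]\[C:6](=[O:1])C(=O)CC` the two carbonyl groups stand side by side: O1 is the oxygen on C6, and C6 also bears the propanoyl group. C5 is an unsubstituted methylene end. The new bond is C5-O1. In the drawn product C6-O1, C7-C2 and C5-C4 drop to single bonds, while C4-C7 and C2-C6 rise to double bonds. The product `CCC(=O)C1=CC=CCO1` holds a six-membered ring with one oxygen atom in it, and the propanoyl group stays on the ring carbon next to that oxygen.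

Three things can be asked of this step: how high the transition state lies, how long the new bond is there, and where that point falls between the two ends of the path. The forecaster reasoned that the second carbonyl group would pull electron density out of the enone part and make O1 less nucleophilic. This effect should raise the barrier a little above that of a plain alkyl dienone. The unsubstituted end C5 should pay no penalty at the new bond, and it should be free to pyramidalize. The forecaster concluded that the barrier would fall in the range usual for unactivated dienones of this kind, and it judged a single value within that range the best estimate.

The forecaster reasoned that the double bond already placed C5 near O1, and it expected a turn about the single bond at C6 to bring the two ends into reach. The forecaster judged that the C5-O1 distance at the transition state should lie between the nonbonded separation in the reactant and the ring bond of the product. The forecaster assumed that a closure with six electrons in a cyclic array would advance evenly along the reaction coordinate, and it concluded that the transition state would be central.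

Now the calculation. The level is ωB97M-V/def2-TZVP//B3LYP-D3(BJ)/def2-SVP in the gas phase and the energies are given in electronic energy, unless something else is named; a barrier is counted from the reactant at its lowest located minimum. This step has a barrier in electronic energy above the reactant at its lowest located minimum at ωB97M-V/def2-TZVP//B3LYP-D3(BJ)/def2-SVP in the gas phase that comes to 21.3 kcal/mol. The blind forecast of 23.0 kcal/mol for the barrier in electronic energy above the reactant at its lowest located minimum at ωB97M-V/def2-TZVP//B3LYP-D3(BJ)/def2-SVP in the gas phase came out 1.7 kcal/mol too high, which counts as a hit. Across the whole step the calculation gives a reaction energy of -4.7 kcal/mol in electronic energy between the separate, relaxed molecules of the two sides at ωB97M-V/def2-TZVP//B3LYP-D3(BJ)/def2-SVP in the gas phase. The saddle point between the two sides has a single imaginary frequency of 438i cm-1, and the path runs in one stage.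

The next question is the new bond at that point. The optimised structure has C5-O1 measuring 1.99 Å at the transition state. The forecast of 2.05 Å for C5-O1 came out 0.06 Å too long, which counts as a hit. For comparison, the ring of the product has C5-O1 measuring 1.43 Å at the product end of the path.

The bond orders are of Wiberg's kind, in the IAO basis and the charges are IAO charges, at B3LYP-D3(BJ)/def2-SVP. The two ends of the new bond come next. The carbon end has a charge of -0.23 e on C5 at the reactant end of the path and a charge of -0.11 e on C5 at the transition state. The oxygen end has a charge of -0.41 e on O1 at the reactant end of the path and a charge of -0.38 e on O1 at the transition state.

Bond orders then cover the ring. The new bond has C5-O1 with a bond order of 0.38. Then come C4-C7 with a bond order of 1.42 and C2-C6 with a bond order of 1.30. The ring also shows C5-C4 with a bond order of 1.43, C7-C2 with a bond order of 1.41 and C6-O1 with a bond order of 1.50. C5-O1 stands at 37% of its change in bond order. The blind forecast that the transition state would be central does not hold: this is an early transition state.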